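The forecaster in this case had the structures of the reactants and the product before it, together with the bonds that change, the level of theory and the medium; no number of the calculation reached it. The reaction as drawn is `C/[N:9]=[CH:2]/C.N/[CH:7]=[CH:1]\N>>C[N:9]1[C@H:1](N)[C@H:7](N)[C@@H:2]1C`. Here partner A is `N/[CH:7]=[CH:1]\N`, which bears C1 and C7, and partner B is `C/[CH:2]=[N:9]/C`, which bears C2 and N9. Amino groups stand on C1 and C7, and methyl groups stand on C2 and N9. C2-C7 and N9-C1 form, C1-C7 drops to a single bond, and C2-N9 drops to a single bond. The drawn product holds a four-membered ring of N9, C1, C7 and C2.

From these structures the forecaster reasoned that a closure of two pi bonds to a four-membered ring would enjoy no cyclic orbital stabilization. It argued that the two amino groups would make C1 and C7 nucleophilic and that C2 would be the electrophilic end of its double bond. C7 should therefore attack C2, with negative charge building on N9 and positive charge stabilized by the amino group on C1. N9-C1 should close only as that charge-separated geometry collapsed. The forecaster thought that this stabilization would bring the barrier below that of an unactivated alkene and imine, but that the forming four-membered ring would still keep it substantial in its estimate. The forecaster guessed one figure for the barrier above the complex and one length for each forming bond. The forecaster judged the transition state to be central because C2-C7 would be largely formed while N9-C1 would stay long.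

Turning to the calculation, unless something else is named, an energy here is an electronic energy at M06-2X/def2-TZVP on geometries from B3LYP-D3(BJ)/def2-SVP in the gas phase, and a barrier is counted from the complex of the two partners. The path runs in one stage. Partner by partner, the 15.0 kcal/mol of electronic energy to distort partner A, the 24.1 kcal/mol of electronic energy to distort partner B and the electronic interaction energy of 8.1 kcal/mol between them add up to the barrier of 47.2 kcal/mol in electronic energy above the separated molecules at B3LYP-D3(BJ)/def2-SVP in the gas phase. For the step itself the calculation gives a 56.6 kcal/mol barrier in electronic energy above the complex of the two partners at M06-2X/def2-TZVP//B3LYP-D3(BJ)/def2-SVP in the gas phase. The blind forecast of 32.0 kcal/mol for the barrier in electronic energy above the complex of the two partners at M06-2X/def2-TZVP//B3LYP-D3(BJ)/def2-SVP in the gas phase came out 24.6 kcal/mol too low. Over the full path, the calculation has a reaction energy of -7.8 kcal/mol in electronic energy between the minima at the two ends of the path at M06-2X/def2-TZVP//B3LYP-D3(BJ)/def2-SVP in the gas phase.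

Next comes the geometry of the saddle point. The new carbon-carbon bond closes the path with a C2-C7 distance of 1.56 Å at the product end of the path, and the optimised saddle point has a C2-C7 distance of 1.83 Å at the transition state. The forecast of 1.95 Å for C2-C7 came out 0.12 Å too long, which counts as a hit. Set against an N9-C1 distance of 1.47 Å at the product end of the path, the same structure shows an N9-C1 distance of 2.45 Å at the transition state. The forecast of 2.45 Å for N9-C1 came out exactly right, which counts as a hit.

The electronic description of that structure comes next, and by bond order is meant the Wiberg bond order in the IAO basis, by charge the IAO charge, at B3LYP-D3(BJ)/def2-SVP. The two forming bonds show a bond order of 0.59 for C2-C7 at the transition state and a bond order of 0.13 for N9-C1. The two bonds drawn double in the partners show a bond order of 1.11 for C1-C7 and a bond order of 1.27 for C2-N9. Between the partners, partner A has given up 0.48 e of charge at the transition state, and partner B has taken up 0.48 e of charge at the transition state. The frontier orbitals include the HOMO of partner A at -5.0 eV at B3LYP-D3(BJ)/def2-SVP and the LUMO of partner B at 0.1 eV at B3LYP-D3(BJ)/def2-SVP. Taking both pairings of the partners, the gap from the HOMO of partner B to the LUMO of partner A at B3LYP-D3(BJ)/def2-SVP, 8.1 eV, is larger than the gap from the HOMO of partner A to the LUMO of partner B at B3LYP-D3(BJ)/def2-SVP, 5.1 eV.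

How far each bond has come is the remaining question. C2-C7 has made 61% of its change in bond order at the transition state, and N9-C1 has made 13% of its change in bond order. On average the two forming bonds stand at 37% of their change in bond order, with a synchronicity of 0.35 at the transition state. The blind forecast that the transition state would be central does not hold: the transition state is early.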